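How high is the barrier of this step, and how close could someone come to it from the bare structures?

Let us begin with what the forecaster could see, and what not. It saw the two structures, the bonds that change, the level and the medium. It saw no number of the calculation. Here is the step as drawn: `CO/[CH:5]=[CH:3]/[CH:4]=[CH2:7].O=C1C=CC(=O)[CH:8]=[C:6]1Cl>>CO[C@H:5]1[CH:3]=[CH:4][CH2:7][C@:6]2(Cl)C(=O)C=CC(=O)[C@H:8]12`. The step drawn here, read from left to right, is a Diels-Alder reaction. Partner A is `[CH2:7]=[CH:4]/[CH:3]=[CH:5]/OC`, which bears C3, C4, C5 and C7, and partner B is `O=C1C=CC(=O)[C:6](Cl)=[CH:8]1`, which bears C6 and C8.

Read the drawing slowly before any energy comes in. Partner A is an open chain of four carbons, with a methoxy group on the end carbon C5 and a methylene end at C7. Its double bonds are C3-C5 and C7-C4, and C4-C3 joins them. Partner B is a six-membered ring with two carbonyl groups. C6 carries the chlorine, C8 carries a hydrogen, and each of the two is bonded to a carbonyl carbon. Two bonds form, C7-C6 and C5-C8. C3-C5 drops to a single bond, C7-C4 drops to a single bond, C6-C8 drops to a single bond, and C4-C3 rises to a double bond. The product therefore holds a new six-membered ring of C5, C3, C4, C7, C6 and C8, and the chlorine stays on C6.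

Now follow the forecaster. The forecaster reasoned that the methoxy group made partner A electron-rich and that the carbonyl groups and the chlorine made partner B electron-poor. It expected this match to help the barrier of a one-step addition. The forecaster also reasoned that two molecules joining would give up translational and rotational freedom, and it thought this would add to the free-energy barrier. The forecaster expected the two new bonds to be unequal at the saddle point. The forecaster argued that C5-C8 joined the carbon beside the oxygen to the unsubstituted quinone carbon, and it judged that this bond would be the shorter one. The forecaster argued that C7-C6 had to form at a carbon carrying chlorine and becoming quaternary, and it expected this bond to be the longer one. The forecaster concluded that both bonds would still be distant from their final lengths and that the saddle point would lie early on the path.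

Now we turn to the calculation. For the energies that come next, unless the sentence names something else, read every energy as free energy (low modes after Grimme, 1 M) at ωB97M-V/def2-TZVP on geometries from B3LYP-D3(BJ)/def2-SVP in the gas phase and every barrier as measured from the separated molecules. The path runs in one stage, through a saddle point with a single imaginary frequency of 418i cm-1. This saddle point is the exo one, and its reacting atoms form a ring of six atoms.

How high is the climb? On the geometries optimised at B3LYP-D3(BJ)/def2-SVP, the saddle point's and those of the minima on both sides, the barrier in free energy (low modes after Grimme, 1 M) above the separated molecules in the gas phase comes to 23.8 kcal/mol at B3LYP-D3(BJ)/def2-SVP, 29.7 kcal/mol at ωB97X-D/6-311+G(d,p), 28.1 kcal/mol at ωB97X-D/def2-SVP, 32.7 kcal/mol at ωB97X-D/def2-TZVP and 30.6 kcal/mol at ωB97M-V/def2-TZVP. The blind forecast of 24.0 kcal/mol for the barrier in free energy (low modes after Grimme, 1 M) above the separated molecules at ωB97M-V/def2-TZVP//B3LYP-D3(BJ)/def2-SVP in the gas phase came out 6.6 kcal/mol too low.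

Next, look at the separate partners. Partner A has the HOMO of partner A at -5.8 eV at B3LYP-D3(BJ)/def2-SVP, and partner B has the LUMO of partner B at -3.9 eV at B3LYP-D3(BJ)/def2-SVP. The gap from the HOMO of partner B to the LUMO of partner A at B3LYP-D3(BJ)/def2-SVP, 7.3 eV, is larger than the gap from the HOMO of partner A to the LUMO of partner B at B3LYP-D3(BJ)/def2-SVP, 1.9 eV. The step as a whole comes with a reaction energy of -22.4 kcal/mol in free energy (low modes after Grimme, 1 M) between the separate, relaxed molecules of the two sides at ωB97M-V/def2-TZVP//B3LYP-D3(BJ)/def2-SVP in the gas phase.

Let us go back to the saddle point and take its geometry bond by bond. The optimised structure has a C7-C6 distance of 2.08 Å at the transition state. The forecast of 2.60 Å for C7-C6 came out 0.52 Å too long. For the second new bond, the same structure has a C5-C8 distance of 2.40 Å. The forecast of 2.05 Å for C5-C8 came out 0.35 Å too short. The end of the path has a C7-C6 distance of 1.52 Å at the product end of the path and a C5-C8 distance of 1.56 Å.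

One more question remains, and it needs a new measure. For this question, bond orders are Wiberg bond orders in the IAO basis and charges are IAO charges, at B3LYP-D3(BJ)/def2-SVP. The saddle point has C7-C6 with a bond order of 0.45 at the transition state and C5-C8 with a bond order of 0.26. Within the old chain of partner A, the same structure has C4-C3 with a bond order of 1.45, C7-C4 with a bond order of 1.38 and C3-C5 with a bond order of 1.37. In the ring of partner B it has C6-C8 with a bond order of 1.34. The charges can be read in pairs. The reactant end has C7 with a charge of -0.30 e at the reactant end of the path, and the saddle point has C7 with a charge of -0.25 e at the transition state. Likewise the reactant end has C8 with a charge of -0.18 e at the reactant end of the path, and the saddle point has C8 with a charge of -0.23 e at the transition state. The motion across the saddle point can be read as well: C7-C6 makes up 73% of the stretching of the two forming bonds in the imaginary mode, and C5-C8 makes up 27% of the stretching of the two forming bonds in the imaginary mode. C7-C6 has made 45% of its change in bond order at the transition state, and C5-C8 has made 28% of its change in bond order. The two forming bonds have made 37% of their change in bond order on average, with a synchronicity of 0.76 at the transition state. The blind forecast that the transition state would be early holds: the saddle point is early.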